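Take `N[C:5](N)=[N:2]O[C:7](=O)[OH:3]>>N[C:5](N)([N:2]1O[C:7]1=O)[OH:3]`: C7-N2 and C5-O3 have to be made and C7-O3 has to be broken, but what barrier does this step have in each of two calculations, and what should I allow for a next step like it?

In this step, as in every member of its class, a carbon-nitrogen bond forms, a carbon-oxygen bond forms, a carbon-oxygen bond breaks and a carbon-nitrogen double bond becomes a single bond; the members are steps that start from one molecule, all from a public data set and recomputed here. The sorting looks at the changing bonds and at which of them share an atom, at nothing beyond in the molecule; the members hold up to 9 non-hydrogen atoms.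

Let us read the drawing patiently, one atom at a time. The reactant `N[C:5](N)=[N:2]O[C:7](=O)[OH:3]` is a single open-chain molecule with eight non-hydrogen atoms. Look at C5 to begin with: it carries two amino groups and is double-bonded to N2. N2 carries an oxygen atom, and this linking oxygen joins it to C7. C7 bears a carbonyl oxygen and the hydroxyl oxygen O3. The hydroxyl group changes carbon in this step, with O3 keeping its hydrogen, and C5-N2 drops to a single bond. At the saddle point, C5, N2, C7 and O3 form a ring of four atoms.

The product `N[C:5](N)([OH:3])[N:2]1O[C:7]1=O` has a new ring of three atoms: N2, the linking oxygen and C7. C7 keeps its carbonyl oxygen as a ring member's only substituent. C5 now bears N2, two amino groups and the hydroxyl group, all by single bonds.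

The geometries come from B3LYP-D3(BJ)/def2-SVP; the barriers, electronic energies in the gas phase, count from the minimum at the reactant end of the path. The barrier of this step: 70.9 kcal/mol at B3LYP/def2-SVP; 69.4 kcal/mol at B3LYP-D3(BJ)/def2-SVP; the move, -1.5 kcal/mol. Its class, 74 steps computed alike, has a median of -0.4 kcal/mol for that change, with eight of ten from -1.6 kcal/mol to +0.2 kcal/mol: this step lies inside that span. In the median the class hardly moves, by -0.4 kcal/mol: what matters is the allowance; for a next step of this class computed alike, add the class's median to its barrier at B3LYP/def2-SVP and allow 1.2 kcal/mol either way for the barrier at B3LYP-D3(BJ)/def2-SVP: the sum lay that near in eight of ten or more of the steps counted. If nothing is added, this step's barrier at B3LYP/def2-SVP is 1.5 kcal/mol off the one at B3LYP-D3(BJ)/def2-SVP; once the median is added the distance is 1.1 kcal/mol (the sum: 70.5 kcal/mol): within the allowance. This step belongs to the 74 steps counted.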